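A: The problem as it is set. Take the step `C=[C:7](C/[CH:9]=[CH:8]\O)[CH:5]=O>>C=[C:7]1C[CH:9]1[CH:8](O)[CH:5]=O`. How high is the barrier, and how long are the three forming and breaking carbon-carbon bonds at the transition state? On the convention: barriers are counted from the reactant as the data set optimised it on its own; unless something else is named they are given in electronic energy, in the gas phase, at B3LYP-D3/TZVP. The RGD1 data set gives the energies, at B3LYP-D3/TZVP; ours, on the set's geometries, are the bond orders and charges, at B3LYP-D3(BJ)/def2-SVP; the set assigned the saddle point to this reaction with a trained classifier, and it reports no path followed from it at a DFT level.

B: Read the structures to me before anything else.

A: In the reactant C7 carries a terminal methylene group, the formyl carbon C5 and a methylene bridge to C9. C9 is doubly bonded to C8, and C8 bears the hydroxyl group. In the product C7, the bridging methylene carbon and C9 make a three-membered ring, and C5 sits on C8.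

B: Which bonds does that demand?

A: C7-C9 forms, and that closes the small ring. C5-C8 forms. C7-C5 breaks. C8-C9 drops to a single bond. The four reacting atoms C7, C5, C8 and C9 make a ring of four at the transition state.

B: What would one say about the cost from the drawings alone?

A: The forecaster reasoned that the compact arrangement would be costly, since several pi interactions would be partly given up there. It thought the product would gain too little to help, so it expected a barrier above ordinary pericyclic values.

B: And the calculation?

A: It gives a barrier of 80.9 kcal/mol in electronic energy at B3LYP-D3/TZVP in the gas phase (above the reactant as the data set optimised it on its own). On that height: the blind forecast of 68.0 kcal/mol for the barrier in electronic energy at B3LYP-D3/TZVP in the gas phase (above the reactant as the data set optimised it on its own) lies 12.9 kcal/mol under the calculated value.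

B: What of the two sides against each other?

A: The calculation gives a reaction energy in electronic energy at B3LYP-D3/TZVP in the gas phase (between the molecules of the two sides, each as the data set optimised it on its own) that comes to 22.9 kcal/mol. For the way back it gives a reverse barrier in electronic energy at B3LYP-D3/TZVP in the gas phase (above the product as the data set optimised it on its own) that comes to 58.0 kcal/mol.

B: Now the geometry. Where was the migrating formyl carbon pictured?

A: The forecaster pictured C5 lying unevenly between its two partners. It reasoned that the old bond to C7 would be stretched considerably. It expected the new bond to C8 to be the longer of the two, since it thought that bond would form late as C8 gave up its enol character.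

B: What does the saddle point show?

A: The calculation gives a C5-C8 distance of 1.63 Å at the transition state and a C7-C5 distance of 1.72 Å. On the new bond of C5: the forecast of 2.15 Å for C5-C8 is 0.52 Å longer than the calculated value. On its old bond: the forecast of 2.05 Å for C7-C5 is 0.33 Å longer than the calculated value. Set side by side, C5-C8 at the transition state, 1.63 Å, is shorter than C7-C5, 1.72 Å. The guess that the new bond would be the longer of the two did not hold.

B: And the ring-closing contact?

A: There the calculation gives a C7-C9 distance of 1.78 Å at the transition state.

B: Lengths are one measure. How far has each bond changed in bond order?

A: A word on the measure: the charges are IAO charges and the bond orders are of Wiberg's kind, in the IAO basis, at B3LYP-D3(BJ)/def2-SVP on the data set's geometries. For the migrating carbon, C5-C8 has made 80% of its change in bond order at the transition state, and C7-C5 has made 36% of its change in bond order. For the ring closure, C7-C9 has made 47% of its change in bond order.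

B: How does C5-C8 stand against the other two?

A: The calculation says that at the transition state, C7-C9 is less advanced than C5-C8, and that at the transition state, C7-C5 is less advanced than C5-C8.

B: And the former double bond of the enol?

A: The calculation finds C8-C9 with a bond order of 1.06 at the transition state.

B: Where does the saddle point lie overall?

A: On average, the three forming and breaking bonds have made 55% of their change in bond order on average, and the saddle point is central.

In short: a barrier of 80.9 kcal/mol in electronic energy at B3LYP-D3/TZVP in the gas phase (above the reactant as the data set optimised it on its own); C7-C9 at 1.78 Å and C5-C8 at 1.63 Å and C7-C5 at 1.72 Å at the transition state.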